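Let us look at what sits on the reacting atoms in `C([CH:8]Oc1ccc(cc1)-c1nocc2-c1ccc2C(C1CCCC1)=O)(=O)O.[CH:4](=[CH2:2])C(=O)OC>>[CH:4](C(=O)OC)[CH2:2][C@@H:8](C(=O)O)Oc1ccc(cc1)-c1nocc2-c1ccc2C(C1CCCC1)=O`. In the substrate, C8 carries a carboxylic acid group, one hydrogen and an ether oxygen that joins it to a benzene ring. C8 is the radical centre. In the methyl acrylate, C4 carries the methyl ester group and one hydrogen, and it is double-bonded to C2, a methylene end. As drawn, the step is an addition of a carbon radical to an alkene bearing an acceptor group.

Which bonds change? One bond forms and none breaks: C8-C2 is the new bond, and C2-C4 falls to a single bond. C2 receives C8, and C4, with its ester group, is the neighbour of C2. In the product, C4 is the radical centre.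

Two questions stand open on the board. How close are C8 and C2 at the saddle? And how far has C2-C4 stretched there, set beside the alkene and the product? For the forming bond, the calculation returns a C8-C2 length of 2.17 Å at the saddle point, and then C8-C2 measuring 1.55 Å at the product end of the path. For the other bond, we write three entries side by side: C2-C4 measuring 1.32 Å at the path's start, C2-C4 measuring 1.37 Å in the transition state and C2-C4 measuring 1.48 Å in the path's last minimum.

Now the energies: how high is the climb, and where does the step finish? One convention comes before any number: energies are gas-phase electronic energy, measured from the two partners' complex, unless said otherwise. Structures and energies were taken from OrbMol v2 (a neural network potential). For this addition we find a barrier of 10.6 kcal/mol. The same calculation assigns the step a -13.3 kcal/mol reaction energy, from the first minimum to the last. A single initial conformer underlies the barrier. The potential approximates ωB97M-V with def2-TZVPD.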